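A: Start with what the forecaster had. It could see the structures, the bonds that change, the level, the medium and what was asked. It could see no number of the calculation, neither an energy nor a distance.

B: Then show me the structures it could see.

A: The whole step is `CCOc1ccc(-[c:4]2[n:7][n:5][n:3](C)[n:2]2)cc1>>CCOc1ccc([C:4]#[N+:2][N-:3]C)cc1.[N:7]#[N:5]`. As drawn, from left to right, this step is a loss of dinitrogen from a 2,5-disubstituted tetrazole to a nitrile imine.

B: Read the left side for me. What is joined to what?

A: The ring has five atoms, running C4, N7, N5, N3, N2 and back to C4. C4 carries the ethoxyphenyl group, and N3 carries the methyl group. Two bonds break, C4-N7 and N3-N5. N7 and N5 leave as dinitrogen, `N#N`. C4, N2 and N3 stay joined in the open chain of `CCOc1ccc(C#[N+][N-]C)cc1`, still with both groups.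

B: What did the forecaster make of the climb?

A: The forecaster reasoned that opening the ring would cost a great deal before the new triple bond could repay it. It expected the ethoxyphenyl group on C4 to ease the climb somewhat.

B: And the geometry of the saddle point?

A: The forecaster expected both bonds to be stretched to much the same length. It reasoned that C4-N7 would be slightly longer since the aryl group on C4 should stabilise the emerging nitrile carbon. It expected a central position along the path.

B: Now the calculation. How high is the climb?

A: Energies are given in free energy (low modes after Grimme, 1 atm) at ωB97M-V/def2-TZVP//B3LYP-D3(BJ)/def2-SVP in the gas phase, unless something else is named, and a barrier is counted from the minimum at the reactant end of the path. The calculation gives a barrier of 46.9 kcal/mol in free energy (low modes after Grimme, 1 atm) above the minimum at the reactant end of the path at ωB97M-V/def2-TZVP//B3LYP-D3(BJ)/def2-SVP in the gas phase. The blind forecast of 39.0 kcal/mol for the barrier in free energy (low modes after Grimme, 1 atm) above the minimum at the reactant end of the path at ωB97M-V/def2-TZVP//B3LYP-D3(BJ)/def2-SVP in the gas phase came out 7.9 kcal/mol too low.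

B: Where do the two ends of the path stand, and what lies between them?

A: The step comes with a reaction energy of 18.7 kcal/mol in free energy (low modes after Grimme, 1 atm) between the minima at the two ends of the path at ωB97M-V/def2-TZVP//B3LYP-D3(BJ)/def2-SVP in the gas phase. The path has a single stage.

B: Take the carbon-nitrogen bond of the ring next. What are its two lengths?

A: The optimised reactant has C4-N7 measuring 1.36 Å at the reactant end of the path, and the saddle point has C4-N7 measuring 1.83 Å at the transition state. The forecast of 2.10 Å for C4-N7 came out 0.27 Å too long.

B: And the nitrogen-nitrogen bond that opens?

A: The same two structures have N3-N5 measuring 1.33 Å at the reactant end of the path and N3-N5 measuring 2.12 Å at the transition state. The forecast of 1.95 Å for N3-N5 came out 0.17 Å too short.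

B: Distances are one measure. What do the electrons say at the saddle point?

A: By bond order is meant the Wiberg bond order in the IAO basis, by charge the IAO charge, at B3LYP-D3(BJ)/def2-SVP. The two breaking bonds stand at a bond order of 0.51 for C4-N7 at the transition state and a bond order of 0.36 for N3-N5. For the two bonds on the other side of the ledger, the computed structure has a bond order of 1.87 for C4-N2 and a bond order of 2.50 for N5-N7.

B: What about the methyl-bearing nitrogen?

A: Its two values are a charge of 0.15 e on N3 at the reactant end of the path and a charge of -0.17 e on N3 at the transition state.

B: So how far along the path does the saddle point stand?

A: C4-N7 has made 62% of its change in bond order, and N3-N5 has made 73% of its change in bond order. Averaged, the two breaking bonds have made 68% of their change in bond order on average. The two bonds also come with a synchronicity of 0.92 at the transition state. The blind forecast that the transition state would be central does not hold: the saddle point is late.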